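Which bonds have to be made and broken in `CN(C)[C:3](=[CH2:7])[CH2:6][Se@:4](C)=[O:1]>>CN(C)[C:3]([CH2:7][O:1][Se:4]C)=[CH2:6]`, and how high is the barrier for this step?

C7-O1 has to be made and C6-Se4 has to be broken; those are the only two bonds that appear or vanish outright. The step drawn here, read from left to right, is a [2,3]-sigmatropic rearrangement of an allylic sulfoxide or selenoxide (the Mislow-Evans type).

Let us go through the reactant, `[CH2:7]=[C:3]([CH2:6][Se@:4](C)=[O:1])N(C)C`, patiently, because every reacting atom is visible in the drawing. Se4 has three neighbours: a methyl group, O1 on a double bond, and the methylene carbon C6. It is drawn with a defined configuration, and the molecule carries no formal charges. C6 is joined to C3, and C3 carries the dimethylamino group through its nitrogen. C3 also has a double bond to C7, a terminal methylene carbon with nothing else on it. So C6, C3 and C7 make up a three-carbon allyl chain, with selenium on one end, the amino group on the middle carbon and a bare methylene on the other end.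

Now follow the electron-pair bookkeeping along that chain. O1 reaches across to C7, the end that has no selenium on it, and C7-O1 forms. C6-Se4 breaks in the same step. C3-C6 rises to a double bond, C7-C3 drops to a single bond, and Se4-O1 drops to a single bond. At the saddle point the reacting atoms O1, Se4, C6, C3 and C7 form a ring of five atoms.

What is new in the product, `[CH2:6]=[C:3]([CH2:7][O:1][Se:4]C)N(C)C`, is an oxygen link between C7 and Se4, which now bears just O1 and its methyl group, and a terminal methylene at C6 on the carbon that holds the dimethylamino group.

Electronic energies in the gas phase, barriers from the reactant at its lowest located minimum; both levels on geometries from B3LYP-D3(BJ)/def2-SVP. -1.7 kcal/mol: by so much this step's barrier moves from B3LYP/def2-SVP, 14.7 kcal/mol, to B3LYP-D3(BJ)/def2-SVP, 13.0 kcal/mol. Its class, 114 steps computed alike, has a median of -0.8 kcal/mol for that change, with eight of ten from -1.5 kcal/mol to +0.1 kcal/mol: this step lies under the lower end of that span. What to allow for on a next step of this class computed alike: 0.9 kcal/mol around the barrier at B3LYP/def2-SVP with the class's median added, as in eight of ten or more of these steps. This step's own sum, 13.9 kcal/mol, misses its barrier at B3LYP-D3(BJ)/def2-SVP by 0.9 kcal/mol: within the allowance; the allowance is the longer of the span's two sides, so a step beyond the span's nearer end can still lie within the allowance; with nothing added the two barriers lie 1.7 kcal/mol apart; this step is one of the 114 steps counted. With the geometries unchanged, a better level, ωB97M-V/def2-TZVP, gives this step a barrier of 22.3 kcal/mol.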